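`C[C:5]1=[C:6](Br)[C@@H:8]2[C:9](=O)[O:10][C@H:7]1[C:2](C(F)(F)F)=[CH:3]2>>O=[C:9]=[O:10].C[c:5]1[cH:7][c:2](C(F)(F)F)[cH:3][cH:8][c:6]1Br`

`CO[C:2]1=[CH:3][C@H:8]2[C:9](=O)[O:10][C@@H:7]1[C:5](C)=[C:6]2Br>>CO[c:2]1[cH:3][cH:8][c:6](Br)[c:5](C)[cH:7]1.O=[C:9]=[O:10]`

The two reactions drawn here belong to one class: read from left to right, each is a retro-Diels-Alder loss of carbon dioxide from the bicyclic adduct of a 2-pyrone and an alkyne.

The single change between the two structures stands on C2: the trifluoromethyl member carries a trifluoromethyl group there, and the methoxy member a methoxy group, bound through its oxygen. All other atoms and bonds of the two drawings correspond. Each reactant is a bicycle with bridgeheads C7 and C8, each bearing one hydrogen. Three bridges join them: the alkene carbons C2 and C3, the alkene carbons C5 and C6, and a lactone bridge made of the carbonyl carbon C9 and the ring oxygen O10. C5 bears a methyl group, C6 a bromine atom and C3 a hydrogen. The carbons C2, C3, C8, C6, C5 and C7 make up a six-membered ring, spanned by the lactone bridge.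

In both reactions two bonds break, C8-C9 and C7-O10, and O10-C9 rises to a double bond. Within the six-membered ring, C8-C3, C8-C6, C2-C7 and C7-C5 gain double-bond character, and C3-C2 and C6-C5 become bonds of a benzene ring. The varied group stands on neither breaking bond: its carbon C2 is bonded to C7, an end of the breaking C7-O10 bond, and is separated from C8 by C3. The products are carbon dioxide, built from C9 and its two oxygens, and a benzene ring with methyl on C5, bromine on C6 and the varied group on C2.

At 1.0 kcal/mol or less a gap counts as too close to call; the numbers compared are electronic energies in the gas phase; each structure is the one optimised at B3LYP-D3(BJ)/def2-SVP, whatever the level of its energy; a barrier means, for both members, the height above the reactant at its lowest located minimum. At B3LYP/def2-SVP, the trifluoromethyl member has a barrier of 16.9 kcal/mol and the methoxy member one of 18.4 kcal/mol; the gap is 1.5 kcal/mol, and the lower barrier is the trifluoromethyl member's. At B3LYP-D3(BJ)/def2-SVP the calculation gives 16.6 kcal/mol for the trifluoromethyl member and 17.9 kcal/mol for the methoxy member; the trifluoromethyl member's is the lower by 1.3 kcal/mol. The barriers move by -0.3 kcal/mol for the trifluoromethyl member and by -0.5 kcal/mol for the methoxy member between B3LYP/def2-SVP and B3LYP-D3(BJ)/def2-SVP; the gap, the methoxy member's barrier less the trifluoromethyl member's, goes from +1.5 kcal/mol to +1.3 kcal/mol: a move of 0.2 kcal/mol. Taking the counted pairs of the class together, 329 pairs of 247 reactions, a barrier's move has a median size of 0.3 kcal/mol, a gap's move one of 0.1 kcal/mol, and eight of ten gaps move by no more than 0.3 kcal/mol; taken over the 126 pairs whose gap is called at B3LYP/def2-SVP: the same order at B3LYP-D3(BJ)/def2-SVP in 116, the other order in none, too close to call in 10; the class's count takes in this pair too. With a further pair of the class in view, carry the gap over from B3LYP/def2-SVP to B3LYP-D3(BJ)/def2-SVP unchanged and allow 0.3 kcal/mol, which covers eight cases of ten; a single barrier is another matter: its median move, 0.3 kcal/mol, is at least twice the gap's, 0.1 kcal/mol; none of these numbers says how accurate either level is. The gap of this pair moves by 0.2 kcal/mol, which lies within the 0.3 kcal/mol that covers eight cases of ten; the pair's order holds: the trifluoromethyl member has the lower barrier at B3LYP/def2-SVP and at B3LYP-D3(BJ)/def2-SVP.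

How often such an estimate holds was counted on some computed cases of the class; for further cases it may hold less often.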